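`C[Si](C)(C)C/[N:6]=[CH:5]/[CH:3]=[CH:1]\[O:4][C:7](C)=O>>C[Si](C)(C)C[N:6]([C:7](C)=O)/[CH:5]=[CH:3]\[CH:1]=[O:4]`

`C[C:7](=O)[O:4]/[CH:1]=[CH:3]\[CH:5]=[N:6]\Cc1ccccc1>>C[C:7](=O)[N:6](Cc1ccccc1)/[CH:5]=[CH:3]\[CH:1]=[O:4]`

The two reactions shown share their class: either one, taken from left to right as drawn, is a 1,5-shift of an acyl group from oxygen to nitrogen.

Both the (trimethylsilyl)methyl member and the benzyl member are built on one chain of atoms, O4, C1, C3, C5 and N6, and both carry an acetyl group whose carbonyl carbon is C7. On the left-hand side of each reaction stands an enol acetate: the acetyl group is attached to O4, and the far end of the chain is an imine. On the right-hand side of each stands an enamide: the acetyl group is attached to N6, and the far end of the chain is an aldehyde. The right-hand side has a bond that the left-hand side lacks: N6-C7 forms. O4-C7 breaks and is gone from the right-hand side. C5-C3 rises to a double bond, and so does C1-O4. N6-C5 drops to a single bond, and so does C3-C1. The one group that is changed is the substituent on N6: a methylene carrying a trimethylsilyl group in the (trimethylsilyl)methyl member, a methylene carrying a phenyl ring in the benzyl member. On both sides of each reaction this group stands directly on N6, an atom whose bonds change. Its methylene carbon is next to that atom, and the silicon or the phenyl ring is further off.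

In the solvent model no structure is relaxed again: reactants and products stand as optimised in the gas phase; a reaction energy is, for both members, the difference between the reactant and the product, each at its lowest located minimum, left-hand side subtracted from right-hand side; the level B3LYP-D3(BJ)/def2-SVP and electronic energy are common to the four reaction energies; lower means further towards the negative; at 1.0 kcal/mol or less apart, two reaction energies are too close to call.

The (trimethylsilyl)methyl member has a reaction energy of -8.6 kcal/mol in the gas phase, the benzyl member one of -8.5 kcal/mol: too close to call, the difference being 0.1 kcal/mol.

For the reaction energy in a conductor-like polarizable continuum model of acetonitrile the calculation returns -12.8 kcal/mol for the (trimethylsilyl)methyl member and -10.0 kcal/mol for the benzyl member; the (trimethylsilyl)methyl member's reaction energy is the lower of the two, by 2.8 kcal/mol.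

The difference, the benzyl member's reaction energy less the (trimethylsilyl)methyl member's, is what a formal exchange would cost or give: the benzyl member's reaction forwards together with the (trimethylsilyl)methyl member's backwards.

Between the gas phase and the conductor-like model of acetonitrile the shifts in reaction energy are -4.2 kcal/mol for the (trimethylsilyl)methyl member, -1.5 kcal/mol for the benzyl member; the difference between the two changes by 2.7 kcal/mol, from +0.1 kcal/mol to +2.8 kcal/mol.

From 147 reactions of this class 168 pairs were formed and counted: by size, reaction energies shift by 2.0 kcal/mol in the median and differences change by 1.1 kcal/mol; eight in ten differences change by no more than 2.2 kcal/mol; a lower member can be named in the gas phase in 107 pairs: in the conductor-like model of acetonitrile the same member is lower in 82, the other in 2, and the call is too close in 23; this pair is one of the pairs counted for the class.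

Looking ahead to the next pair of this class, the difference in the gas phase serves as the estimate in the conductor-like model of acetonitrile, to within 2.2 kcal/mol eight times out of ten; the ranking is kept in 82 of 107 ranked pairs; one reaction energy alone shifts by 2.0 kcal/mol in the median, more than the 1.1 kcal/mol of a difference but short of double; the accuracy of the continuum model is not what these counts test.

Held against that rule, this pair's difference changes by 2.7 kcal/mol, outside the rule's 2.2 kcal/mol; in the gas phase no lower member can be named, while in the conductor-like model of acetonitrile the (trimethylsilyl)methyl member lies lower.

How often such an estimate holds was counted on some computed cases of the class; for further cases it may hold less often.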